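`Clc1ccc(/[CH:9]=[S+:6]/[O-:2])cc1.c1cc([C:4]#[CH:8])co1`

Two bonds have to be made in this step, C9-C4 and O2-C8, and you can read them straight off the drawing: `Clc1ccc(/[CH:9]=[S+:6]/[O-:2])cc1.c1cc([C:4]#[CH:8])co1>>Clc1ccc([C@@H:9]2[S:6][O:2][CH:8]=[C:4]2c2ccoc2)cc1`. No bond has to break outright. C9-S6 drops to a single bond, though, and the triple bond C4-C8 ends up as a double bond.

Now go through the two molecules atom by atom. On the left you have `Clc1ccc(/[CH:9]=[S+:6]/[O-:2])cc1`. C9 carries one hydrogen and a benzene ring with a chlorine para to it, and C9 is double-bonded to S6. S6 bears the formal plus charge and O2 the formal minus charge, and O2 is bonded to S6 alone. So the three atoms form a chain, with C9 at one end, S6 in the middle and O2 at the other end. Beside it stands `c1cc([C:4]#[CH:8])co1`. C4 and C8 are the two alkyne carbons: C4 carries the furan ring and C8 carries a hydrogen.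

Now look at the right-hand side, `Clc1ccc([C@@H:9]2[S:6][O:2][CH:8]=[C:4]2c2ccoc2)cc1`. You will see C9 bonded to C4 and O2 bonded to C8, so a five-membered ring of C9, S6, O2, C8 and C4 has closed. The formal charges are gone. S6 stands between C9 and O2, C4 keeps the furan ring, and C9 keeps the chlorophenyl ring.

The step drawn here, read from left to right, is a 1,3-dipolar cycloaddition of a sulfine (a thiocarbonyl oxide) to an alkyne.

You need two conventions in hand. For the energies, remember that unless something else is named, an energy here is an electronic energy at B3LYP-D3(BJ)/def2-SVP in the gas phase, and a barrier is counted from the complex of the two partners. Bond orders are Wiberg bond orders in the IAO basis and charges are IAO charges. The path runs in one stage.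

Where do C9-C4 and O2-C8 stand near the start? At 2% of the stretch of the path in which the bonds change the electronic energy at B3LYP-D3(BJ)/def2-SVP in the gas phase is 8.4 kcal/mol above the complex of the two partners, with C9-C4 at 2.74 Å (bond order 0.05), O2-C8 at 2.39 Å (0.08).

Where does the transition state lie? The transition state lies at 34% of the stretch of the path in which the bonds change.

How high does that saddle point stand? The climb to it comes out as a barrier of 18.2 kcal/mol in electronic energy above the complex of the two partners at B3LYP-D3(BJ)/def2-SVP in the gas phase. Recomputed, the same saddle point carries a barrier of 27.3 kcal/mol in electronic energy above the complex of the two partners at ωB97M-V/def2-TZVP//B3LYP-D3(BJ)/def2-SVP in the gas phase.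

How far have the bond changes come there? Judged by how far the bond changes have come at the transition state, 31% on average (under 40% early, over 60% late), the transition state is early; the per cent of the stretch says where it lies on the way, which is another measure.

And on the other side of the saddle point, where do you find C9-C4 and O2-C8? At 48% of the stretch of the path in which the bonds change the electronic energy at B3LYP-D3(BJ)/def2-SVP in the gas phase is 12.8 kcal/mol above the complex of the two partners, with C9-C4 at 2.29 Å (bond order 0.42), O2-C8 at 1.72 Å (0.69).

Careful: the point at 48% of that stretch is not the path's end: its energy stands 65.2 kcal/mol above the minimum at the product end of the path. Over the whole step, the calculation gives a reaction energy in electronic energy between the minima at the two ends of the path at B3LYP-D3(BJ)/def2-SVP in the gas phase that comes to -52.4 kcal/mol. The def2-SVP basis is too small for the bonds of oxidised sulfur. With the geometries unchanged, a better level, ωB97M-V/def2-TZVP, gives this step a reaction energy of -45.2 kcal/mol.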